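`C[C@@H:8]1[CH:3]=[C:6](c2ccc(C#N)cc2)[CH2:7][S:9]1(=O)=O`

Apart from the opposite configurations drawn at C8, which do not affect the comparison, the single change between the two structures is the group on C6: `C[C@@H:8]1[CH:3]=[C:6](c2ccc(C#N)cc2)[CH2:7][S:9]1(=O)=O` carries a 4-cyanophenyl group there, and `C[C@H:8]1[CH:3]=[C:6](F)[CH2:7][S:9]1(=O)=O` carries a fluoro group. Both are five-membered rings in which S9, bearing two oxygens, is bonded to C7 and to C8, C8 bears a methyl group, and a double bond joins C3 to C6. In the reaction `C[C@@H:8]1[CH:3]=[C:6](c2ccc(C#N)cc2)[CH2:7][S:9]1(=O)=O>>C/[CH:8]=[CH:3]\[C:6](c1ccc(C#N)cc1)=[CH2:7].O=[S:9]=O`, C8-S9 and C7-S9 break and sulfur dioxide leaves. C8-C3 and C6-C7 rise to double bonds, and C3-C6 drops to a single bond. The varied group stands on an atom that keeps all its neighbours, next to C7, one of the two carbons that lose S9. C8, the other such carbon, lies beyond C3.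

What does this one exchange do to the barrier? How long is each breaking bond at the transition state in each member? Where does the step end?

Throughout, energies are given in electronic energy at ωB97M-V/def2-TZVP//B3LYP-D3(BJ)/def2-SVP in the gas phase, unless something else is named, and a barrier is counted from the reactant at its lowest located minimum. In the calculation, going from the fluoro member to the 4-cyanophenyl member raises the barrier in electronic energy above the reactant at its lowest located minimum at ωB97M-V/def2-TZVP//B3LYP-D3(BJ)/def2-SVP in the gas phase by 1.6 kcal/mol, from 36.2 kcal/mol to 37.8 kcal/mol.

The group on C6 stands next to C7. The bond to ask about now is C7-S9. For this bond, C7-S9 at the transition state of the fluoro member, 2.24 Å, is longer than that bond at the transition state of the 4-cyanophenyl member, 2.18 Å. Then comes C8-S9 on the other side of S9, where C8-S9 at the transition state of the 4-cyanophenyl member, 2.51 Å, is longer than that bond at the transition state of the fluoro member, 2.43 Å. Within one member the two bonds can also be set beside each other: C8-S9 at the transition state of the 4-cyanophenyl member, 2.51 Å, is longer than C7-S9, 2.18 Å, and C8-S9 at the transition state of the fluoro member, 2.43 Å, is longer than C7-S9, 2.24 Å.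

Lengths are one measure of a breaking bond, and bond orders are another. Here the bond orders are of Wiberg's kind, in the IAO basis, at B3LYP-D3(BJ)/def2-SVP. How far have the two bonds come on this measure? The mean share of their change in bond order that the two breaking bonds have made at the transition state of the fluoro member, 55%, and that at the transition state of the 4-cyanophenyl member, 57%, are about the same. How evenly do they change? The synchronicity at the transition state of the 4-cyanophenyl member, 0.78, is smaller than that at the transition state of the fluoro member, 0.89, and at the transition state of the 4-cyanophenyl member, C8-S9 is further along than C7-S9. As for the place of the transition state on the path, the transition state is central in both members.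

The step ends at the open-chain diene and sulfur dioxide. As computed, the reaction energy in electronic energy between the separate, relaxed molecules of the two sides at ωB97M-V/def2-TZVP//B3LYP-D3(BJ)/def2-SVP in the gas phase for the 4-cyanophenyl member, 19.6 kcal/mol, is higher than that for the fluoro member, 15.7 kcal/mol. A second comparison of barriers comes from the calculation: the barrier in electronic energy above the reactant at its lowest located minimum at B3LYP-D3(BJ)/def2-SVP in the gas phase for the fluoro member, 21.6 kcal/mol, is lower than that for the 4-cyanophenyl member, 23.4 kcal/mol.

Does the C7-S9 distance go along with the barrier here?

In this pair the lower barrier in electronic energy above the reactant at its lowest located minimum at ωB97M-V/def2-TZVP//B3LYP-D3(BJ)/def2-SVP in the gas phase goes with the longer C7-S9 distance at the transition state.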